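`C[C:7]#[N+:5][CH2-:1].CO/[CH:9]=[CH:2]/[N+](=O)[O-]`

Two bonds have to be made in this case, C7-C9 and C1-C2, and none is broken outright. The partners are `C[C:7]#[N+:5][CH2-:1]` and `CO/[CH:9]=[CH:2]/[N+](=O)[O-]`, and the product is `CO[C@H:9]1[C:7](C)=[N:5][CH2:1][C@@H:2]1[N+](=O)[O-]`. In the three-atom partner, C1 is the methylene end that carries the formal negative charge, N5 is the central nitrogen with the formal positive charge, and C7 is the carbon that bears the methyl group. In the alkene, C9 carries the methoxy group and C2 carries the nitro group. Joining C7 to C9 and C1 to C2 closes a five-membered ring. Within that ring C9-C2 drops to a single bond, C7-N5 drops from a triple to a double bond, and the methoxy and nitro groups end up on neighbouring ring carbons.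

The drawn structures leave several matters open. Do the two new bonds come into being side by side, or one after the other? Where on the path does the transition state lie? How high is the barrier? The discussion below takes these in turn, going from the reactant end of the path to the product end.

Two conventions are needed for this. On energies, barriers are counted from the complex of the two partners; unless something else is named they are given in electronic energy, in the gas phase, at B3LYP-D3(BJ)/def2-SVP. On the bonding, the bond orders are of Wiberg's kind, in the IAO basis.

The thing to look at on the reactant side of the path is the pair of carbon-carbon contacts, each with its own distance and bond order. In the calculation, 25% into the stretch of the path in which the bonds change, the electronic energy at B3LYP-D3(BJ)/def2-SVP in the gas phase stands at 5.1 kcal/mol above the complex of the two partners; C7-C9 is 2.35 Å long (bond order 0.19), C1-C2 is 3.00 Å long (0.07).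

The next matter is the location of the top of the profile. According to the computed path, the transition state lies at 38% of the stretch of the path in which the bonds change. The saddle point stands for a 5.8 kcal/mol barrier in electronic energy above the complex of the two partners at B3LYP-D3(BJ)/def2-SVP in the gas phase. A single-point evaluation on the same geometry gives a 6.8 kcal/mol barrier in electronic energy above the complex of the two partners at ωB97M-V/def2-TZVP//B3LYP-D3(BJ)/def2-SVP in the gas phase.

How do the two contacts compare at that geometry? Here C7-C9 is further along than C1-C2 at the transition state. What this shows is a relation at one point of the path only; the sequence over the whole stretch is a separate question, taken up at the end.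

Beyond the saddle point, attention turns to the product end, where the ring is to be closed at both junctions. The same two distances and bond orders are again the quantities to read, now beside the energy of the emerging ring. The optimised path has it that 97% into the stretch of the path in which the bonds change, the electronic energy at B3LYP-D3(BJ)/def2-SVP in the gas phase stands at 41.7 kcal/mol below the complex of the two partners; C7-C9 is 1.55 Å long (bond order 0.93), C1-C2 is 1.80 Å long (0.85).

There remains the question of the shape of the path and of the sequence of the two bond formations. As to the shape, the path runs in one stage. As to the sequence, along the path C1-C2 lags behind C7-C9.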